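Consider `C[N:6](C)[C:5](C)(O)[C:9]#[N:1]>>C[N:6](C)[C:9]1=[N:1][C:5]1(C)O`, the first reaction, and `Cc1c[cH:4][cH:11][nH]1>>C[C+]1C=[C-:4][CH2:11]N1`, the second reaction.

The first reaction starts from a single open-chain molecule, `C[N:6](C)[C:5](C)(O)[C:9]#[N:1]`. Its centre is the carbon C5, which carries four different groups: a methyl group, a hydroxyl group, the dimethylamino nitrogen N6 and the cyano carbon C9. C9 is joined to the nitrile nitrogen N1 by a triple bond, and N6 carries two methyl groups of its own. The molecule has no ring at the start. Two bonds form and one breaks. C5-N6 breaks, and the dimethylamino group leaves the central carbon. N6-C9 forms, and the group now stands on what was the cyano carbon. C5-N1 forms, and the nitrile nitrogen is tied back to the carbon that the amine has left. C9-N1, drawn triple in the reactant, drops to a double bond in the product. The carbon-carbon link between the central carbon and the former cyano carbon is drawn single on both sides, and the methyl and hydroxyl groups remain where they were. The product, `C[N:6](C)[C:9]1=[N:1][C:5]1(C)O`, is a ring of three atoms, C5, C9 and N1, with the double bond inside it and the dimethylamino group outside it on C9. At the saddle point the reacting atoms N6, C9, N1 and C5 form a ring of four atoms. Every atom in that ring is carbon or nitrogen; the ten hydrogen atoms of the molecule, nine in the three methyl groups and one on oxygen, keep their partners throughout.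

All barriers here stand at ωB97M-V/def2-TZVP on geometries from B3LYP-D3(BJ)/def2-SVP in the gas phase; each barrier is counted from the minimum at the reactant end of the path. Temperature 298.15 K; zero-point and thermal terms from a frequency calculation at B3LYP-D3(BJ)/def2-SVP. For the first reaction, in kcal/mol: 70.7 in electronic energy, 68.9 with zero-point energy, 68.8 as an enthalpy, 68.5 as a free energy (harmonic, 1 atm), 68.6 as a free energy (low modes after Grimme, 1 M).

The second reaction also starts from one molecule, `Cc1c[cH:4][cH:11][nH]1`, a pyrrole: a ring of five atoms, four carbons and one nitrogen, with a methyl group on one of the two carbons next to the nitrogen. The nitrogen bears a hydrogen, and the three remaining ring carbons bear one each. C11 is the unsubstituted carbon next to the nitrogen, and C4 is its other ring neighbour. H4 is the hydrogen on C4. One bond breaks and one forms. C4-H4 breaks and C11-H4 forms: the hydrogen moves across to the adjacent ring carbon. C4-C11, the ring bond between the two carbons, drops to a single bond. In the product, `C[C+]1C=[C-:4][CH2:11]N1`, C11 is a methylene carbon with two hydrogens, and C4 has none; it is drawn with a negative formal charge and with a double bond to the ring carbon on its other side. The methyl-bearing carbon is drawn with a positive formal charge. The ring of five atoms is kept, and the methyl group and the nitrogen-hydrogen bond are kept with it. At the saddle point the reacting atoms C4, H4 and C11 form a ring of three atoms.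

From electronic energy to free energy, the second reaction's barrier in kcal/mol reads 71.7 (electronic energy), 68.4 (zero-point energy added), 68.4 (enthalpy), 68.5 (free energy, harmonic, 1 atm), 68.4 (free energy, low modes after Grimme, 1 M). A move of the standard state from 1 atm to 1 M changes neither free-energy barrier: one species goes in and one saddle point comes out in each reaction. What is left of the last step once the standard state is set aside, about +0.1 in the first reaction and about 0.0 kcal/mol in the second, is the low modes' treatment after Grimme.

Read side by side, the drawings have several things in common. Each reaction is a rearrangement within one molecule: the atoms that go in are the atoms that come out. In each, a group leaves one carbon and ends on the carbon bonded to it: the dimethylamino group in the first reaction, a hydrogen atom in the second. In each, a multiple bond next to the migrating group is drawn one order down at the end. The drawings also part in several respects. The first reaction closes a ring that was absent, the second keeps the ring it had. The first product is drawn without formal charges, the second with two. The first molecule contains oxygen and two nitrogens, the second one nitrogen. The ring of reacting atoms at the saddle point counts four atoms in the first reaction and three in the second.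

Read off the bonds that change, one or more of the bonds that form or break in the second reaction end at a hydrogen atom, in the first reaction none does; both start from one molecule and end as one. For the amino shift and the hydrogen shift, the two barriers lie within 1.0 kcal/mol of each other at both ends of the series, in electronic energy and in free energy (low modes after Grimme, 1 M). In the calculation, adding zero-point energy moves the second reaction's barrier by -3.3 and the first reaction's by -1.8 kcal/mol: the second reaction's step is the lower by 1.5 kcal/mol. Bonds to hydrogen can be counted off both drawings, and above 2,500 cm-1 the first reaction has ten modes in the reactant and ten at the saddle point, the second seven and six; in both the first count equals the number of bonds to hydrogen atoms. Computed separately for the two groups, the modes above 2,500 cm-1 move the first reaction's barrier by -0.5 and the second's by -4.8 kcal/mol: the second reaction's part is the lower by 4.3 kcal/mol; all other modes together move the first's by -1.3 and the second's by +1.5 kcal/mol. The zero-point step is the lower where a hydrogen is among the atoms whose bonds form or break, as in 79 of 100 pairs of this kind. In the second reaction the bond to hydrogen that is being broken has lost its stiff stretch at the saddle point: that motion has become the way over the barrier; half a quantum of a stretch near 3,000 cm-1, some 4 kcal/mol, is no longer there to be paid. Placed among its own relatives, the first reaction's zero-point step, -1.8 kcal/mol, lies between the first and the last tenth of the 2,894 reactions from one molecule with no hydrogen among the atoms whose bonds form or break, whose changing bonds close a ring of four: median -1.9, first and last tenth -3.3 and -0.8 kcal/mol. The migration of H4 has relatives too: -3.3 kcal/mol is the second reaction's zero-point step; the 830 reactions from one molecule, where a hydrogen goes from carbon to carbon, have a median of -3.7, with the first tenth at -5.2 and the last at -2.7 kcal/mol: it lies between the two tenths.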